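The five-membered ring of `O=[c:1]1[o:5][c:8](-c2ccc(Oc3ccccc3)o2)[n:3][s:6]1` is closed by C1, O5, C8, N3 and S6. C1 stands between O5 and S6 and carries a carbonyl oxygen outside the ring, while C8 stands between O5 and N3 and carries a furan ring. That furan ring bears a phenoxy group on the other carbon next to its own oxygen. The step as drawn reads `O=[c:1]1[o:5][c:8](-c2ccc(Oc3ccccc3)o2)[n:3][s:6]1>>O=[C:1]=[O:5].c1ccc(Oc2ccc([C:8]#[N+:3][S-:6])o2)cc1`. The step drawn here, read from left to right, is a loss of carbon dioxide from a 1,3,4-oxathiazol-2-one to a nitrile sulfide. Two ring bonds break, C8-O5 and S6-C1. C1-O5 rises to a double bond, and C8-N3 gains triple-bond character. C8, N3 and S6 stay on the furan ring as a chain with a formal positive charge on N3 and a formal negative charge on S6.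

From the structures one would expect the stability of carbon dioxide to favour the step, while the nitrile sulfide should be a high-energy dipole with a weak nitrogen-sulfur linkage. The forecaster concluded that the products should lie uphill of the reactant in electronic energy. The forecaster argued that conjugation with the furan ring and its phenoxy group should delocalize some of the charge separation in the dipole. It reasoned that this conjugation should lower both the barrier and the reaction energy. It judged that the help should stay limited, since conjugation with a linear dipole should be weak.

The level is ωB97M-V/def2-TZVP//B3LYP-D3(BJ)/def2-SVP in the gas phase and the energies are given in electronic energy, unless something else is named; a barrier is counted from the reactant at its lowest located minimum. The calculation finds a barrier in electronic energy above the reactant at its lowest located minimum at ωB97M-V/def2-TZVP//B3LYP-D3(BJ)/def2-SVP in the gas phase that comes to 37.8 kcal/mol. On the height of the saddle point, the blind forecast of 31.0 kcal/mol for the barrier in electronic energy above the reactant at its lowest located minimum at ωB97M-V/def2-TZVP//B3LYP-D3(BJ)/def2-SVP in the gas phase came out 6.8 kcal/mol too low.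

The same structures can be taken through other levels of theory. Side by side, the barrier in electronic energy above the reactant at its lowest located minimum in the gas phase, always with the saddle point and the minima on both sides as optimised at B3LYP-D3(BJ)/def2-SVP, comes to 32.3 kcal/mol at B3LYP-D3(BJ)/def2-SVP, 39.3 kcal/mol at M06-2X/6-31G(d), 38.3 kcal/mol at M06-2X/def2-TZVP, 38.1 kcal/mol at PBE0-D3(BJ)/def2-SVP and 37.8 kcal/mol at ωB97M-V/def2-TZVP. Each shift can also be read on its own. In electronic energy in the gas phase, the change from B3LYP-D3(BJ)/def2-SVP to M06-2X/6-31G(d)//B3LYP-D3(BJ)/def2-SVP raises the barrier, counted from the reactant at its lowest located minimum, by 7.0 kcal/mol. Next, in electronic energy in the gas phase, the change from B3LYP-D3(BJ)/def2-SVP to M06-2X/def2-TZVP//B3LYP-D3(BJ)/def2-SVP raises the barrier, counted from the reactant at its lowest located minimum, by 6.0 kcal/mol. In electronic energy in the gas phase, the change from B3LYP-D3(BJ)/def2-SVP to PBE0-D3(BJ)/def2-SVP//B3LYP-D3(BJ)/def2-SVP raises the barrier, counted from the reactant at its lowest located minimum, by 5.8 kcal/mol.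

What remains is where the step leads. The path closes with a 17.8 kcal/mol reaction energy in electronic energy between the minima at the two ends of the path at ωB97M-V/def2-TZVP//B3LYP-D3(BJ)/def2-SVP in the gas phase. The geometry's own level gives a 7.2 kcal/mol reaction energy in electronic energy between the minima at the two ends of the path at B3LYP-D3(BJ)/def2-SVP in the gas phase. The final figure is a 19.4 kcal/mol reaction energy in electronic energy between the separate, relaxed molecules of the two sides at ωB97M-V/def2-TZVP//B3LYP-D3(BJ)/def2-SVP in the gas phase. The blind forecast of 7.0 kcal/mol for the reaction energy in electronic energy between the separate, relaxed molecules of the two sides at ωB97M-V/def2-TZVP//B3LYP-D3(BJ)/def2-SVP in the gas phase came out 12.4 kcal/mol too low.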